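Question: for the step `N#CC[C:9]#[N+:8][S-:6].C1C[C:2](=[O:7])C1>>N#CC[C:9]1=[N:8][S:6][O:7][C:2]12CCC2`, where partner A is `N#CC[C:9]#[N+:8][S-:6]`, which bears S6, N8 and C9, and partner B is `[O:7]=[C:2]1CCC1`, which bears C2 and O7, which bonds change, how far have they come at the transition state, and how high is the barrier?

The frontier orbitals come first. Partner A has the HOMO of partner A at -6.3 eV at B3LYP-D3(BJ)/def2-SVP and the LUMO of partner A at -1.2 eV at B3LYP-D3(BJ)/def2-SVP. Partner B has the HOMO of partner B at -6.8 eV at B3LYP-D3(BJ)/def2-SVP and the LUMO of partner B at -0.8 eV at B3LYP-D3(BJ)/def2-SVP. Do these levels single out one direction for the electrons? Across the two partners, the gap from the HOMO of partner A to the LUMO of partner B at B3LYP-D3(BJ)/def2-SVP, 5.6 eV, and the gap from the HOMO of partner B to the LUMO of partner A at B3LYP-D3(BJ)/def2-SVP, 5.6 eV, are about the same.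

The step drawn here, read from left to right, is a 1,3-dipolar cycloaddition of a nitrile sulfide to a carbonyl group. This way round is one of two ways in which these two partners could add; calculation alone does not settle which way such partners take in an experiment.

Now the drawing. Two bonds form, C9-C2 and S6-O7. C2-O7 drops to a single bond. C9-N8 is drawn triple on the left and double on the right. C9 bears a methylene group that carries the cyano group, and partner B is a four-membered ring with one carbonyl group. The product is a spiro compound, in which a five-membered ring and a four-membered ring share one carbon. Three questions are open: how far have the new bonds come at the saddle point, which partner gives electrons, and what does each partner pay to reach that shape?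

The optimised saddle point has lengths of 2.01 Å for C9-C2 and 2.50 Å for S6-O7 at the transition state. The finished ring has C9-C2 at 1.53 Å at the product end of the path and S6-O7 at 1.72 Å. Bond orders are Wiberg bond orders in the IAO basis and charges are IAO charges, at B3LYP-D3(BJ)/def2-SVP. How far has each new bond come? Here C9-C2 has made 42% of its change in bond order at the transition state, and S6-O7 has made 29% of its change in bond order. The two drawn multiple bonds stand at a C9-N8 bond order of 2.04 and a C2-O7 bond order of 1.57. Where does this point lie between reactant and product? The saddle point is early, and the path has a single stage.

Which partner gives electrons? At this point, partner A has given up 0.17 e of charge at the transition state, and partner B has taken up 0.17 e of charge at the transition state. The sulfur end of partner A shows S6 with a charge of -0.10 e at the reactant end of the path and S6 with a charge of 0.25 e at the transition state.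

What does reaching this shape cost? What follows is free energy (low modes after Grimme, 1 M) at ωB97M-V/def2-TZVP on geometries from B3LYP-D3(BJ)/def2-SVP in the gas phase, with each barrier counted from the separated molecules, wherever nothing else is named. For the bending of the partners and their attraction, the 18.9 kcal/mol of electronic energy to distort partner A, the 13.2 kcal/mol of electronic energy to distort partner B and the electronic interaction energy of -17.9 kcal/mol between them add up to the barrier of 14.2 kcal/mol in electronic energy above the separated molecules at B3LYP-D3(BJ)/def2-SVP in the gas phase.

How high is the step in free energy? The calculation arrives at a barrier that comes to 32.8 kcal/mol above the separated molecules, in free energy (low modes after Grimme, 1 M) at ωB97M-V/def2-TZVP//B3LYP-D3(BJ)/def2-SVP in the gas phase. Where does the step end? Its balance is a -13.5 kcal/mol reaction energy between the separate, relaxed molecules of the two sides, in free energy (low modes after Grimme, 1 M) at ωB97M-V/def2-TZVP//B3LYP-D3(BJ)/def2-SVP in the gas phase.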